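`C[N:9]=[N+:4]=[N-:6].C[C:7](C)=[CH2:8]>>C[N:9]1[N:4]=[N:6][CH2:8][C:7]1(C)C`

`Fc1cccc([N:9]=[N+:4]=[N-:6])c1.C[C:7](C)=[CH2:8]>>C[C:7]1(C)[N:9](c2cccc(F)c2)[N:4]=[N:6][CH2:8]1`

The pair shown is made of two reactions of a single class: from left to right as drawn, a 1,3-dipolar cycloaddition of an azide to an alkene each time.

The methyl member and the 3-fluorophenyl member share their alkene, `C[C:7](C)=[CH2:8]`, in which C7 carries two methyl groups and C8 is the methylene end, and they share the azide chain N9, N4, N6. The left-hand side of each reaction holds two separate molecules: the alkene and, in the methyl member, `C[N:9]=[N+:4]=[N-:6]`, in the 3-fluorophenyl member, `[N-:6]=[N+:4]=[N:9]c1cccc(F)c1`. The right-hand side holds one molecule, `C[N:9]1[N:4]=[N:6][CH2:8][C:7]1(C)C` in the methyl member and `C[C:7]1(C)[CH2:8][N:6]=[N:4][N:9]1c1cccc(F)c1` in the 3-fluorophenyl member, each with a ring of five atoms running N9, N4, N6, C8, C7. In both, the right-hand side has two bonds that the left-hand side lacks, N9-C7 and N6-C8. The double bonds N9-N4 and C7-C8 are gone: each drops to a single bond. The formal charges on N4 and N6 have no counterpart on the right-hand side.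

The one group that is changed stands on N9: a methyl group in the methyl member, a 3-fluorophenyl group in the 3-fluorophenyl member. On each side it sits directly on an atom whose bonds change: at the end of the azide chain on the left, on the ring atom N9, bonded to C7 and N4, on the right. In the 3-fluorophenyl member, the fluorine stands on the meta carbon of the phenyl ring, four bonds from N9.

Reactants and products keep the structures optimised at B3LYP-D3(BJ)/def2-SVP, where their harmonic frequencies are computed as well; neither the level nor the medium changes: each number is a reaction energy at B3LYP-D3(BJ)/def2-SVP in the gas phase; one definition serves both members: right-hand side less left-hand side, taken between the separate, relaxed molecules of the two sides; reaction energies are ranked with their signs, the more negative being the lower, and not ranked at 1.0 kcal/mol or less apart; zero-point correction means adding, for each molecule, the energy that its harmonic vibrations keep at absolute zero.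

In electronic energy, -27.8 kcal/mol is computed as the reaction energy of the methyl member, -25.9 kcal/mol as that of the 3-fluorophenyl member; the two differ by 1.9 kcal/mol, with the methyl member the lower.

For the reaction energy in the zero-point-corrected energy the calculation returns -23.4 kcal/mol for the methyl member and -21.8 kcal/mol for the 3-fluorophenyl member; the methyl member's reaction energy is the lower of the two, by 1.6 kcal/mol.

On paper, the 3-fluorophenyl member's reaction forwards and the methyl member's backwards add up to an exchange, whose energy is the 3-fluorophenyl member's reaction energy less the methyl member's.

From electronic energy to the zero-point-corrected energy, +4.4 kcal/mol is the shift of the methyl member's reaction energy and +4.1 kcal/mol that of the 3-fluorophenyl member's; the difference reads +1.9 kcal/mol in electronic energy and +1.6 kcal/mol in the zero-point-corrected energy and so changes by 0.3 kcal/mol.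

For this class the count runs over 490 pairs, which draw on 505 reactions: one reaction energy shifts by 4.1 kcal/mol and a pair's difference by 0.2 kcal/mol (median sizes); in eight pairs out of ten the difference changes by 0.4 kcal/mol at most; of 350 pairs with a lower member in electronic energy, that member is still the lower in the zero-point-corrected energy in 336, the other one in none, and the call is too close in 14; this pair is part of that count.

For a pair of the class that was not counted, no correction is applied: the difference in electronic energy is taken over in the zero-point-corrected energy, and eight times out of ten that misses by 0.4 kcal/mol or less; the ranking is kept in 336 of 350 ranked pairs; single reaction energies are shifted at least twice as much, 4.1 kcal/mol against 0.2 kcal/mol in the median; agreement between the two settings is counted; the accuracy of the harmonic treatment is a separate matter.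

The rule, applied to this pair, misses by 0.3 kcal/mol, within the 0.4 kcal/mol allowed; and the methyl member keeps the lower reaction energy from electronic energy to the zero-point-corrected energy.

How often such an estimate holds was counted on some computed cases of the class; for further cases it may hold less often.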